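Start with the groups on the reacting atoms, as the drawing gives them: `C/[N:2]=[N+:5](\C)[N-:8]C(=O)C(F)(F)F.Cl[C:4]#[CH:3]>>C[N:2]1[N:5](C)[N:8](C(=O)C(F)(F)F)[C:4](Cl)=[CH:3]1`. The step drawn here, read from left to right, is a 1,3-dipolar cycloaddition of an azimine to an alkyne.

What is the first molecule? It is `C/[N:2]=[N+:5](\C)[N-:8]C(=O)C(F)(F)F`, an open chain of three nitrogens: N2, N5 and N8. N2 carries a methyl group and is joined to N5 by a double bond. N5 carries a methyl group of its own and a formal positive charge. N8 carries a formal negative charge and a trifluoroacetyl group, whose carbonyl carbon is bonded to N8 and also to a carbon bearing three fluorines. N5 and N8 are joined by a single bond as drawn. The two ends of the chain therefore differ: a methyl group on N2, a trifluoroacetyl group on N8.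

And the second molecule? It is `Cl[C:4]#[CH:3]`, chloroacetylene, with two carbons joined by a triple bond. C4 bears the chlorine and C3 bears the hydrogen.

Which atom meets which? Read the labels across the arrow. N2, the methyl end of the chain, bonds to C3, the carbon with the hydrogen. N8, the trifluoroacetyl end, bonds to C4, the carbon with the chlorine. Two bonds form, then: N2-C3 and N8-C4. What gives way in the drawing? N2-N5 drops to a single bond, and C3-C4 drops to a double bond.

What is new in the product, `C[N:2]1[CH:3]=[C:4](Cl)[N:8](C(=O)C(F)(F)F)[N:5]1C`? It has a ring of five atoms, three nitrogens and two carbons, and the formal charges are gone. N2 and N5 each keep their methyl group, N8 keeps its trifluoroacetyl group, and C4 and C3 keep their chlorine and hydrogen, now joined by the remaining double bond.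

Both barriers count from the separated molecules, at B3LYP-D3(BJ)/def2-SVP, with geometries and harmonic frequencies of that level, as ideal gases at 298.15 K and 1 atm each; in this class two molecules meet at the saddle point. From electronic to Gibbs free energy a barrier adds three changes: zero-point energy, thermal enthalpy, and entropy times minus the temperature. The barrier goes from 8.3 kcal/mol in electronic energy to 21.0 kcal/mol in free energy: by +12.7 kcal/mol. The entropy term alone comes to +12.6 kcal/mol: at the saddle point two molecules move as one unit, and free motion has turned into vibration. 338 reactions counted for the class: a median correction of +13.7 kcal/mol, four in five between +12.1 kcal/mol and +14.7 kcal/mol; here it lies inside that range. For a further reaction of the class: its electronic barrier plus 13.7 kcal/mol, margin 1.6 kcal/mol: enough in at least four of five counted reactions. Here: 22.0 kcal/mol by the sum, 21.0 kcal/mol by the calculation: 1.0 kcal/mol apart, inside the margin.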